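`C[C:8]#[N+:4][O-:2].C[C:3](C)=[N:9]C(F)(F)F`

The one change between the two reactions sits on C8: the methyl member carries a methyl group there, `CC#[N+][O-]`, and the hydrogen member a hydrogen atom, `C#[N+][O-]`. The partner is the same in both, `C[C:3](C)=[N:9]C(F)(F)F`, with two methyl groups on C3 and a trifluoromethyl group on N9. As drawn for the methyl member, the reaction is `C[C:8]#[N+:4][O-:2].C[C:3](C)=[N:9]C(F)(F)F>>C[C:8]1=[N:4][O:2][C:3](C)(C)[N:9]1C(F)(F)F`. Two bonds form, C8-N9 and O2-C3, while C8-N4 drops to a double bond and N9-C3 drops to a single bond, so a five-membered ring closes through C8, N4, O2, C3 and N9. The group that varies therefore stands directly on an atom that gains a bond. How high is the barrier with each group on C8? Does the exchange touch only the new bond at that atom, or also the new bond at the other end of the ring?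

Barriers are counted from the separated molecules; unless something else is named they are given in electronic energy, in the gas phase, at ωB97M-V/def2-TZVP//B3LYP-D3(BJ)/def2-SVP. In the calculation, from the hydrogen member to the methyl member the barrier in electronic energy above the separated molecules at ωB97M-V/def2-TZVP//B3LYP-D3(BJ)/def2-SVP in the gas phase goes down by 3.5 kcal/mol, from 12.8 kcal/mol to 9.3 kcal/mol. Alongside stands a second pair of barriers: the barrier in electronic energy above the separated molecules at B3LYP-D3(BJ)/def2-SVP in the gas phase for the hydrogen member, 8.8 kcal/mol, is higher than that for the methyl member, 5.5 kcal/mol.

Now the two transition states. In both members the reacting atoms form a ring of five atoms there. By bond order is meant the Wiberg bond order in the IAO basis, at B3LYP-D3(BJ)/def2-SVP. As for the position on the path, the transition state is early in both members.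

The group stands on C8. The new bond at that atom is C8-N9. How long is it in each member, and how far has it come? C8-N9 at the transition state of the methyl member, 2.10 Å, is longer than that bond at the transition state of the hydrogen member, 2.05 Å. As for its progress, the share of its change in bond order that C8-N9 has made at the transition state of the hydrogen member, 30%, and that at the transition state of the methyl member, 29%, are about the same.

O2 is joined to C8 through N4. The new bond at O2 is O2-C3. What happens to this bond when the group on C8 is exchanged? O2-C3 at the transition state of the methyl member, 2.16 Å, is shorter than that bond at the transition state of the hydrogen member, 2.32 Å. As for its progress, the share of its change in bond order that O2-C3 has made at the transition state of the hydrogen member, 22%, is smaller than that at the transition state of the methyl member, 29%.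

Which of the two new bonds has come further within each member? O2-C3 and C8-N9 are about equally far along at the transition state of the methyl member. Turning to the hydrogen member, C8-N9 has made 30% of its change in bond order at the transition state of the hydrogen member, and O2-C3 has made 22% of its change in bond order.

The two products are `CC1=NOC(C)(C)N1C(F)(F)F` for the methyl member and `CC1(C)ON=CN1C(F)(F)F` for the hydrogen member. For the energy of that end point, the reaction energy in electronic energy between the separate, relaxed molecules of the two sides at ωB97M-V/def2-TZVP//B3LYP-D3(BJ)/def2-SVP in the gas phase for the methyl member, -44.9 kcal/mol, is lower than that for the hydrogen member, -43.8 kcal/mol.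

Which distance at the transition state goes along with the barrier in this pair?

In this pair the lower barrier in electronic energy above the separated molecules at ωB97M-V/def2-TZVP//B3LYP-D3(BJ)/def2-SVP in the gas phase goes with the shorter O2-C3 distance at the transition state.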